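In `C1CC[C:4](=[CH2:3])[C:2](=[CH2:8])C1.C[C:6](C)=[S:7]>>C[C:6]1(C)[CH2:8][C:2]2=[C:4](CCCC2)[CH2:3][S:7]1`, methylene ends and methyl groups sit at the reacting atoms. As drawn, from left to right, this step is a hetero-Diels-Alder reaction of a diene with a thiocarbonyl compound. The diene is a six-membered carbocycle in which the adjacent ring atoms C2 and C4 each carry an exocyclic methylene group: C8 stands on C2 and C3 on C4. C2-C4 is the single bond linking the double bonds C8-C2 and C4-C3. The partner is a thioketone, in which C6 bears two methyl groups and a double bond to S7. Two bonds form: C8-C6 forms between the methylene end on C2 and the thiocarbonyl carbon, and C3-S7 forms between the methylene end on C4 and the sulfur. C6-S7 drops to a single bond, as do C8-C2 and C4-C3, and C2-C4 rises to a double bond. New in the product is a six-membered sulfur heterocycle fused to the carbocycle along C2-C4, with C6 bearing its two methyl groups, C8 and S7. Measured from the separated molecules, the two barriers share one level, B3LYP-D3(BJ)/def2-SVP in the gas phase, which also gave geometries and harmonic frequencies; in this class two molecules meet at the saddle point. To the electronic barrier is added the change in zero-point energy, the energy that a molecule's vibrations keep even at absolute zero. The electronic barrier of this step, 5.4 kcal/mol, becomes 7.0 kcal/mol with zero-point energy: the correction amounts to +1.6 kcal/mol. A median correction of +1.4 kcal/mol comes from 148 counted steps of the class; the range +0.9 kcal/mol to +1.8 kcal/mol covers four of five; the step told here lies inside that range. Once 1.4 kcal/mol was added, the electronic barrier came within the margin, 0.5 kcal/mol, of the barrier with zero-point energy in at least four of five counted steps; estimate a further step likewise. On this step the rule predicts 6.8 kcal/mol, the calculation finds 7.0 kcal/mol, 0.2 kcal/mol away, inside the margin. B3LYP-D3(BJ)/def2-SVP puts this step's electronic barrier too low: on the same geometries ωB97M-V/def2-TZVP gives 12.9 kcal/mol.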